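`[H]/N=[C:5](/C(=O)N(C)C)[O:2][CH3:7]`

Question: what does replacing the hydrogen on C5 by a dimethylcarbamoyl group do to the barrier of this fragmentation and to its transition state?

Four bonds are involved. C5-H7 forms, C7-H7 breaks and C5-O2 breaks, while C7-O2 rises to a double bond. In the reactant, O2 links C5 to the methyl carbon C7, and H7 is one of the hydrogens on C7. In the products, O2 and C7 make up `[CH2:7]=[O:2]`, and the former H7 sits on C5 of the imine that remains. The reacting atoms C5, O2, C7 and H7 form a ring of four atoms at the saddle point.

The two members are `[H]/N=[C:5](/C(=O)N(C)C)[O:2][CH3:7]` and `[H]/N=[CH:5]\[O:2][CH3:7]`. The varied group stands on C5 itself, an atom that takes up one bond and gives up another. How high is each barrier? Which bonds at C5 have come how far at the saddle point, and what charges sit on the ring atoms there?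

For the energies, energies are given in electronic energy at B3LYP-D3/TZVP in the gas phase, unless something else is named, and a barrier is counted from the reactant as the data set optimised it on its own. The energies are the RGD1 data set's own, at B3LYP-D3/TZVP; the set assigned each saddle point to its reaction with a trained classifier and reports no path followed from any of them at a DFT level; bond orders and charges are ours, at B3LYP-D3(BJ)/def2-SVP on the data set's geometries. The calculation gives this effect of the group: going from the hydrogen member to the dimethylcarbamoyl member lowers the barrier in electronic energy at B3LYP-D3/TZVP in the gas phase (above the reactant as the data set optimised it on its own) by 4.9 kcal/mol, from 84.4 kcal/mol to 79.5 kcal/mol.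

Now the two saddle points, where by bond order is meant the Wiberg bond order in the IAO basis, by charge the IAO charge, at B3LYP-D3(BJ)/def2-SVP on the data set's geometries. The group stands on C5. The bond to ask about next is C5-O2, set against the other bond at the same carbon. For the substituted case, C5-O2 is further along than C5-H7 at the transition state of the dimethylcarbamoyl member, and at the transition state of the dimethylcarbamoyl member, C7-H7 is less advanced than C5-O2. For the parent case, at the transition state of the hydrogen member, C5-O2 is further along than C5-H7, and at the transition state of the hydrogen member, C5-O2 is further along than C7-H7. On the position of the saddle point between the two sides, the calculation finds that the transition state is central in both members. Among the overall measures, the two members are about the same in the mean share of their change in bond order that the three forming and breaking bonds have made, the charge on C7 and the synchronicity, all at the transition state.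

The charges on the ring atoms are taken one atom at a time, beginning with the carbon that bears the group. On C5 the calculation finds that the charge on C5 at the transition state of the hydrogen member, 0.17 e, is more negative than that at the transition state of the dimethylcarbamoyl member, 0.26 e. On the oxygen that C5 gives up, the charge on O2 at the transition state of the dimethylcarbamoyl member, -0.58 e, is more negative than that at the transition state of the hydrogen member, -0.55 e. On the hydrogen that C5 receives, the charge on H7 at the transition state of the dimethylcarbamoyl member, 0.11 e, is more positive than that at the transition state of the hydrogen member, 0.07 e.

On the energy between the two sides, the calculation finds that the reaction energy in electronic energy at B3LYP-D3/TZVP in the gas phase (between the molecules of the two sides, each as the data set optimised it on its own) for the hydrogen member, 23.7 kcal/mol, is higher than that for the dimethylcarbamoyl member, 19.0 kcal/mol.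

Which charge at the transition state goes with the barrier in this pair? In this pair the lower barrier in electronic energy at B3LYP-D3/TZVP in the gas phase goes with the more positive charge on H7 at the transition state.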